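`Br[C:3]#[N+:9][O-:1].CO[C:5]1=[CH:2]CCCC1=O`

Two bonds have to be made in this step: C3-C2 forms and O1-C5 forms. The reaction is `Br[C:3]#[N+:9][O-:1].CO[C:5]1=[CH:2]CCCC1=O>>CO[C@@:5]12C(=O)CCC[C@@H:2]1[C:3](Br)=[N:9][O:1]2`. In the first reactant, `Br[C:3]#[N+:9][O-:1]`, the atoms C3, N9 and O1 stand in a row: C3 carries the bromine atom, N9 has a formal positive charge and O1 a formal negative charge. In the second reactant, `CO[C:5]1=[CH:2]CCCC1=O`, C2 and C5 are joined by a double bond inside a six-membered ring. C5 carries the methoxy group and is the neighbour of the ketone carbon, while C2 carries one hydrogen atom. In the product `CO[C@@:5]12C(=O)CCC[C@@H:2]1[C:3](Br)=[N:9][O:1]2` the bond C2-C5 drops to a single bond, and the triple bond C3-N9 is drawn as a double bond. C3, N9 and O1 now share a new five-membered ring with C2 and C5, and this ring is fused to the carbocycle along the bond between those two carbon atoms. At the transition state the reacting atoms form a ring of five atoms.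

The drawn structures leave several things open. Where on the path does the transition state lie? How high is the barrier? Do the two new bonds change at one time or in sequence?

Two conventions come in here. For the energies, what follows is electronic energy at B3LYP-D3(BJ)/def2-SVP in the gas phase wherever nothing else is named, with each barrier counted from the complex of the two partners. For the bonding, the bond orders are of Wiberg's kind, in the IAO basis.

The path is followed from the reactant end, and the things to look at are the two gaps that have to close, one at the carbon end and one at the oxygen end of the three-atom unit. In the calculation, 2% into the stretch of the path in which the bonds change, the electronic energy at B3LYP-D3(BJ)/def2-SVP in the gas phase stands at 4.8 kcal/mol above the complex of the two partners; C3-C2 is 2.55 Å long (bond order 0.08), O1-C5 is 2.81 Å long (0.03).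

The next question is the position of the saddle point, and the computed path shows that the transition state lies at 16% of the stretch of the path in which the bonds change. The top of the path corresponds to a barrier in electronic energy above the complex of the two partners at B3LYP-D3(BJ)/def2-SVP in the gas phase that comes to 6.6 kcal/mol. A single-point energy on the same geometries yields a barrier in electronic energy above the complex of the two partners at ωB97M-V/def2-TZVP//B3LYP-D3(BJ)/def2-SVP in the gas phase that comes to 10.6 kcal/mol.

Beyond the saddle point the same two contacts are to be watched, now on the product side, where the five-membered ring of the product is being completed. There, 75% into the stretch of the path in which the bonds change, the electronic energy at B3LYP-D3(BJ)/def2-SVP in the gas phase stands at 24.3 kcal/mol below the complex of the two partners; C3-C2 is 1.56 Å long (bond order 0.93), O1-C5 is 2.01 Å long (0.49).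

What remains is the question of sequence for the two new bonds. According to the bond orders followed from one end to the other, along the path C3-C2 changes before O1-C5.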